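`CCC[C@H]1C[C@@H:8]2[C:2](=O)[O:9][C@H:1]1[CH:5]=[CH:3]2`

Take the drawing first. C2 is the carbonyl carbon of a bicyclic lactone and O9 is its ring oxygen. This ester bridge is tied to the carbon ring at two points: through O9 to C1 and through C2 to C8. C1 stands next to the ring carbon that carries the propyl group. C8 stands next to a ring methylene, and that methylene is joined to the propyl-bearing carbon. The one carbon-carbon double bond, C3-C5, lies between the two bridgeheads, with C5 on C1 and C3 on C8. Six carbons make up the main ring as drawn.

The reaction as drawn runs `CCC[C@H]1C[C@@H:8]2[C:2](=O)[O:9][C@H:1]1[CH:5]=[CH:3]2>>O=[C:2]=[O:9].CCC[C@H]1C[CH:8]=[CH:3][CH:5]=[CH:1]1`. The step drawn here, read from left to right, is a retro-Diels-Alder loss of carbon dioxide from the bicyclic adduct of a 2-pyrone and an alkene.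

Two bonds break: the carbon-carbon bond C8-C2 and the carbon-oxygen bond C1-O9. C8-C3 and C5-C1 rise to double bonds, C3-C5 drops to a single bond, and O9-C2 rises to a double bond in the carbon dioxide that leaves.

The forecaster reasoned that no intermediate could form on such a path, so the step should pass in one stage through one transition state. The two breaking bonds were expected to move unevenly. The forecaster argued that the carbonyl oxygen could help the polar bond C1-O9 to go, and that C8-C2 would get less help and would lag. The forecaster judged that a large driving force should place the transition state about midway. The forecaster reasoned that moderate heating should be needed and that the remote propyl group should matter little to the barrier.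

For the calculated path, unless something else is named, barriers are counted from the minimum at the reactant end of the path and given in electronic energy, in the gas phase, at B3LYP-D3(BJ)/def2-SVP. Bond orders are Wiberg bond orders in the IAO basis.

Watching C1-O9 and C8-C2, at 4% of the stretch of the path in which the bonds change, the electronic energy at B3LYP-D3(BJ)/def2-SVP in the gas phase is 10.1 kcal/mol above the minimum at the reactant end of the path, with C8-C2 at 1.53 Å (bond order 0.92), C1-O9 at 1.66 Å (0.80).

Where does the transition state lie? The transition state is reached at 52% of the stretch of the path in which the bonds change. The blind forecast that the transition state would be central holds: early or late is judged here by the bond orders: on average the two breaking bonds have come 54% of their way at the transition state (early under 40%, late over 60%), which makes it central; the place on the way, in per cent of the stretch, is a second measure.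

How high is the pass? The calculation gives a 38.6 kcal/mol barrier at ωB97M-V/def2-TZVP//B3LYP-D3(BJ)/def2-SVP in the gas phase, in electronic energy, above the minimum at the reactant end of the path. The path itself has a 31.8 kcal/mol barrier at B3LYP-D3(BJ)/def2-SVP in the gas phase, in electronic energy, above the minimum at the reactant end of the path. The blind forecast of 28.0 kcal/mol for the barrier in electronic energy above the minimum at the reactant end of the path at B3LYP-D3(BJ)/def2-SVP in the gas phase turned out 3.8 kcal/mol too low.

Do C1-O9 and C8-C2 move as one, or one after the other? The blind forecast that C1-O9 would change before C8-C2 along the path holds: along the path C1-O9 changes before C8-C2. In figures, C1-O9 is half changed at 38% of the stretch of the path in which the bonds change, and C8-C2 is half changed at 60% of that stretch. At the transition state, C8-C2 is less advanced than C1-O9.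

How many stages does the path have? The blind forecast that the path would run in one stage holds: the path has a single stage.

Then, watching C8-C2 and C1-O9 again, at 96% of the stretch of the path in which the bonds change, the electronic energy at B3LYP-D3(BJ)/def2-SVP in the gas phase is 13.3 kcal/mol above the minimum at the reactant end of the path, with C8-C2 at 2.34 Å (bond order 0.10), C1-O9 at 2.49 Å (0.02). At 96% of that stretch the path is not yet at its end: the energy there lies 19.8 kcal/mol above the minimum at the product end of the path. The step has a reaction energy of -6.5 kcal/mol at B3LYP-D3(BJ)/def2-SVP in the gas phase, in electronic energy, between the minima at the two ends of the path.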